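Which bonds have to be made and broken when `C[Se@@:8](=[O:6])[CH2:2][CH2:1]CCl>>C[Se:8][OH:6].ClC[CH:1]=[CH2:2]` runs from left to right?

The step drawn here, read from left to right, is a selenoxide syn elimination.

One bond has to be made, H1-O6, and two have to be broken, H1-C1 and C2-Se8. On the left stands one molecule: the selenium atom Se8, carrying a methyl group and the doubly bound oxygen O6, sits at one end of a three-carbon chain, and chlorine sits at the other end. C2 is the chain carbon joined to Se8, and H1 sits on C1, the chain carbon next to C2. Se8 is drawn as a stereocentre on the left. C1-C2 rises to a double bond, and the selenium-oxygen bond, drawn double on the left, is drawn single on the right. On the right stand two molecules. One is methaneselenenic acid, the selenium part of the left molecule, now with H1 on its oxygen. The other is allyl chloride, with a chloromethyl group on C1.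

The level is B3LYP-D3(BJ)/def2-SVP in the gas phase, for geometries and harmonic frequencies too; throughout this class one molecule becomes two; for both reaction energies the reactant side's energy is taken off the product side's: a difference between the separate, relaxed molecules of the two sides. In electronic energy the reaction energy is 5.1 kcal/mol, with zero-point energy 2.6 kcal/mol: this step's correction comes to -2.5 kcal/mol. Zero-point energy is what vibrations hold even at absolute zero; two molecules made from one have fewer vibrations together than the one had. Whatever the class, over 8,144 computed steps in which one molecule becomes two, the largest with 24 non-hydrogen atoms, the median of the corrections is -3.8 kcal/mol and four in five fall between -5.0 kcal/mol and -2.4 kcal/mol; a step of an unknown class can go by this: take 3.8 kcal/mol off its electronic reaction energy, give or take 1.4 kcal/mol. In this class by itself 106 steps are counted: a median correction of -2.3 kcal/mol, with four in five from -2.7 kcal/mol to -1.9 kcal/mol; this step lies inside that range. The reaction energy with zero-point energy of a further step of this class is estimated by its electronic reaction energy less 2.3 kcal/mol, the margin being 0.4 kcal/mol, that range's farthest reach from its median; such a margin covers the correction alone and says nothing of how accurate either reaction energy is. On this step, by the count of molecules alone, 5.1 kcal/mol less 3.8 kcal/mol gives 1.3 kcal/mol, 1.3 kcal/mol from the computed 2.6 kcal/mol: inside the count's margin of 1.4 kcal/mol. With the class known, 5.1 kcal/mol less 2.3 kcal/mol comes to 2.8 kcal/mol, which leaves 0.2 kcal/mol to the computed 2.6 kcal/mol, inside the class's margin of 0.4 kcal/mol; the nearer estimate is the class's.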